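The forecaster could see the structures and the bonds that change, and it could see no number of the calculation: no energy and no length. The reaction as drawn, with labels on the reacting atoms, is `C1C(=O)C(=C(C)C)C[C@@]2([C@H]([C@H]([CH2:7][C@H:8](C2=1)[O:4][C:5](=[O:2])C)OC(=O)/C(=C\C)C)C)C>>C1[C@@]2(C)C([CH:8]=[CH:7][C@H](OC(/C(C)=C\C)=O)[C@@H]2C)=CC(C1=C(C)C)=O.[OH:2][C:5](=[O:4])C`. The reaction is a loss of acetic acid from an acetate.

What can be read off before any number? C8 bears the acetate through O4, O2 is the carbonyl oxygen of that acetate, and C5 is the carbon between them. C7 is the neighbour of C8 and bears H7. As drawn, C8-O4 breaks, C7-H7 breaks and O2-H7 forms. C7-C8 rises to a double bond, C5-O2 becomes a single bond, and O4-C5 becomes double.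

What could be argued from that alone? The forecaster assumed that the carbon-oxygen bond would break ahead of the proton transfer, and that positive charge would build up at C8. It reasoned that the ring alkene beside C8 would help stabilise that charge and would weaken the bond to O4. The ketone conjugated to that alkene should withdraw electrons, and the forecaster judged the allylic benefit to be only partial. The forecaster concluded that allylic activation should lower the barrier of a secondary acetate all the same. C8-O4 was expected to be strongly stretched at the saddle point, and C7-H7 was expected to be only moderately lengthened.

Those are claims, and each needs a number. How large is the barrier? Numbers mean gas-phase electronic energy, measured from the reactant-side minimum. The energies and coordinates were obtained with a neural network potential named OrbMol v2. The potential was built to copy ωB97M-V with def2-TZVPD. A small network taught on similar steps at the potential's target DFT level corrected the electronic energies. The calculation arrives at a barrier of 47.5 kcal/mol. The blind forecast of 41.0 kcal/mol for the barrier turned out 6.5 kcal/mol too low. And how do the two sides of the step compare in energy? The step comes with an energy change of 7.4 kcal/mol between the minima at either end, where the products remain together as one complex. One initial conformer stands behind the barrier.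

Energy is one question, and geometry is the next. How much of each changing bond is there at the transition state? The bond orders are Wiberg's, from GFN2-xTB. Around C5, the structure shows a C5-O2 bond order of 1.43 at the saddle point and an O4-C5 bond order of 1.47. The ring carries a C7-C8 bond order of 1.32. What of the bond that forms? The hydrogen's new partner shows an O2-H7 bond order of 0.32 and O2-H7 at 1.35 Å in the transition structure. Acetic acid has an O2-H7 distance of 0.98 Å at the end of the path.

That leaves the two breaking bonds, and for each the question is how far it stretches. Take the bond to the acetate oxygen. It carries a C8-O4 bond order of 0.30 at the transition state. Its lengths in the calculation are C8-O4 at 1.45 Å at the path's reactant end and C8-O4 at 2.02 Å in the transition state. The forecast of 2.15 Å for C8-O4 came out 0.13 Å too long. Now the bond to H7 on C7. Its order comes to a C7-H7 bond order of 0.49. The optimised structures give C7-H7 at 1.09 Å at the reactant end and C7-H7 at 1.29 Å in the transition state. The guess of 1.27 Å for C7-H7 came out 0.02 Å too short. Zero-point energy is left out of the electronic energies, while a hydrogen moves in this step.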